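The bonds to be made and broken can be read from the labels in `O=c1o[cH:1][cH:9][c:6](-c2ccccc2)[cH:4]1.FC(F)(F)[C:7]#[CH:8]>>O=C1O[C@H:1]2[CH:9]=[C:6](c3ccccc3)[C@@H:4]1[CH:8]=[C:7]2C(F)(F)F`. As drawn, from left to right, this step is a Diels-Alder reaction of a 2-pyrone with an alkyne.

Two new bonds have to be made: C4-C8 and C1-C7. Nothing has to be broken outright; the rest of the work is a reshuffling of the multiple bonds already present. C8-C7 drops from a triple bond to a double bond. C4-C6 drops to a single bond, and C9-C1 drops to a single bond. C6-C9 rises to a double bond.

The pyrone, `O=c1[cH:4][c:6](-c2ccccc2)[cH:9][cH:1]o1`, is a six-membered ring holding one oxygen atom, with a carbonyl group beside that oxygen. Going round the ring from the ring oxygen, the atoms are C1, C9, C6, C4 and the carbonyl carbon. C1 carries a hydrogen and is bonded directly to the ring oxygen. C9 carries a hydrogen. C6 carries a phenyl group. C4 carries a hydrogen and is bonded directly to the carbonyl carbon.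

The alkyne, `[CH:8]#[C:7]C(F)(F)F`, is a terminal one: C8 carries a hydrogen and C7 carries the trifluoromethyl group. As drawn, the hydrogen-bearing C8 goes onto C4, beside the carbonyl carbon, and the trifluoromethyl-bearing C7 goes onto C1, beside the ring oxygen.

New in the product, `O=C1O[C@H:1]2[CH:9]=[C:6](c3ccccc3)[C@@H:4]1[CH:8]=[C:7]2C(F)(F)F`, is a six-membered carbon ring made of C1, C9, C6, C4, C8 and C7. The ring oxygen and the carbonyl carbon now form a bridge between C1 and C4, and each of these two atoms is a stereocentre bearing one hydrogen.

Geometries from B3LYP-D3(BJ)/def2-SVP; on them electronic energies in the gas phase, barriers from the separated molecules. 19.2 kcal/mol at M06-2X/def2-TZVP, 18.8 kcal/mol at ωB97M-V/def2-TZVP: this step's barrier moves by -0.4 kcal/mol between the two. Of its class 77 steps are computed alike: for them that move has a median of -0.6 kcal/mol, and eight of ten lie between -0.9 kcal/mol and +0.1 kcal/mol: this step lies inside that span. For a next step of this class computed alike: add the class's median to the barrier at M06-2X/def2-TZVP and allow for 0.7 kcal/mol: in eight of ten or more of these steps the sum lay that near the barrier at ωB97M-V/def2-TZVP. This step's own sum, 18.6 kcal/mol, misses its barrier at ωB97M-V/def2-TZVP by 0.2 kcal/mol: within the allowance; with nothing added the two barriers lie 0.4 kcal/mol apart; this step is itself among the 77 steps counted.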